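Look at the reaction as drawn and read it from left to right: `Fc1ccccc1/[CH:4]=[CH:1]/[CH2:3][O:9][CH:5]=[CH2:6]>>Fc1ccccc1[C@H:4]([CH2:6][CH:5]=[O:9])[CH:1]=[CH2:3]`. Which groups sit on the reacting atoms? C4 carries a fluorophenyl ring, with the fluorine on the ring carbon next to the one joined to C4, and C4 is double-bonded to C1. C1 holds one hydrogen besides its two carbon neighbours. C3 is a methylene group, and it joins that alkene to the oxygen O9. On the other side of O9 stands a vinyl group: C5 with one hydrogen, double-bonded to the methylene end C6. So you have an ether with two unsaturated arms, and O9 is the link between them.

What can these arms do? Count along the chain: C4, C1, C3, O9, C5, C6. That makes six atoms with a double bond at each end, and the two outer atoms, C4 and C6, are joined in the product. Now look at the right-hand side. C6-C4 is the new bond, and O9-C3 breaks. What about the remaining bonds of the chain? C5-O9 rises to a double bond, which gives the aldehyde group. C3-C1 rises to a double bond, which gives a new vinyl group on C4. C6-C5 drops to a single bond, and C1-C4 drops to a single bond. What does C4 hold in the product? It has the fluorophenyl ring, the new vinyl group, the chain through C6 to the aldehyde carbon C5, and one hydrogen: four different groups, so C4 is a stereocentre. And what shape does the calculation find at the saddle point? There the reacting atoms form a ring of six atoms, and that ring is a boat.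

Each number in a solvent rests on single points at the gas-phase geometries, in electronic energy at B3LYP-D3(BJ)/def2-SVP, and is set against the gas phase; the barrier is counted from the minimum at the reactant end of the path; up to 0.5 kcal/mol counts as about the same. The calculation gives this rearrangement a barrier of 30.0 kcal/mol in the gas phase. For acetonitrile, the conductor-like model lowers the barrier by 1.5 kcal/mol; SMD lowers it by 1.1 kcal/mol. For toluene, the conductor-like model lowers the barrier by 0.8 kcal/mol; SMD lowers it by 0.6 kcal/mol. In the conductor-like model the barrier comes out 0.7 kcal/mol lower in acetonitrile than in toluene. By charge is meant the IAO charge. The labelled atoms are the six chain atoms C4, C1, C3, O9, C5 and C6, and the bonds that change at them are C6-C4, O9-C3, C5-O9, C3-C1, C6-C5 and C1-C4. Signs aside, the labelled atoms bear 0.16 e more charge at the transition state than at the reactant end of the path. Take 100 steps computed alike whose labelled atoms bear over 0.10 e more charge, signs aside, at the transition state: acetonitrile in the conductor-like model lowers the barrier in 64 of them, leaves it about the same in 21 and raises it in 15; this step is among the 64 with the lower barrier; in SMD acetonitrile lowers this step's barrier.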